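In `c1ccc(c(C)c1-c1ccccc1)-c1nc2c(o1)CC[N:4](C)C2.[CH2:2](c1ccc(cc1)F)[Br:1]>>Cc1c(-c2ccccc2)cccc1-c1nc2c(o1)CC[N@+:4](C)([CH2:2]c1ccc(F)cc1)C2.[Br-:1]`, one bond has to be made, N4-C2, and one has to be broken, C2-Br1. The change drawn is a halide displacement at carbon by a tertiary amine.

The substrate is built around a six-membered ring fused to a five-membered ring that holds one oxygen and one nitrogen. That five-membered ring carries a benzene ring bearing a methyl group and a phenyl group. N4 belongs to the other ring, where it bears a methyl group and two ring methylene groups. In the fluorobenzyl bromide, C2 is a methylene carbon bonded to Br1 and to a benzene ring that has fluorine in the para position. In the product, N4 has four carbon neighbours and a formal positive charge, and Br1 is a bromide ion with a formal negative charge.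

What do the two reacting bonds look like at the saddle point? The fluorobenzyl bromide has a C2-Br1 separation of 1.96 Å at the path's reactant end. The two reacting bonds have lengths of 1.97 Å for N4-C2 and 2.58 Å for C2-Br1 in the transition structure. Beside these stands N4-C2 measuring 1.53 Å in the path's last minimum.

How much bonding do those two distances carry? Charges and Wiberg bond orders are those of GFN2-xTB. The two bonds appear as N4-C2 with a bond order of 0.35 at the saddle and C2-Br1 with a bond order of 0.45.

Which partner gives electrons? The substrate has given up charge at the transition state, and the fluorobenzyl bromide has taken up charge at the saddle point.

How high does this saddle point lie? The source of both energies and geometries is the neural network potential OrbMol v2. The scale is gas-phase free energy (1 atm, 298 K, Grimme's treatment of low modes), from the isolated molecules, save where noted. The calculation arrives at a barrier that comes to 35.6 kcal/mol. The path was followed from a single starting conformer. The potential aims to copy ωB97M-V/def2-TZVPD.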